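The forecaster could see the two drawn structures, the list of bonds that change, the shape asked for at the saddle point and the kind of energy wanted; it could see no energy, no length and no bond order from the calculation. The step reads `CC(=O)N[c:3]1o[cH:2][cH:4][cH:1]1.O=C[CH:8]=[CH2:9]>>CC(=O)N[C@:3]12O[C@H:2]([CH:4]=[CH:1]1)[C@@H:8](C=O)[CH2:9]2`. To fix the names, partner A is `CC(=O)N[c:3]1[cH:1][cH:4][cH:2]o1`, which bears C1, C2, C3 and C4, and partner B is `[CH2:9]=[CH:8]C=O`, which bears C8 and C9. In partner A a ring of five atoms holds one oxygen and four carbons, and the acetamido group stands on C3, next to the ring oxygen. In partner B the aldehyde group stands on C8, and C9 is the methylene end. As drawn, C3-C9 forms and C2-C8 forms. C1-C4 rises to a double bond, while C3-C1, C4-C2 and C9-C8 each drop to a single bond. The reacting atoms form a ring of six atoms at the transition state, in the exo arrangement and with the aldehyde's carbonyl group turned s-cis to the reacting C9-C8 double bond, and the product carries an oxygen bridge between C2 and C3.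

The forecaster reasoned that the acetamido group pushes electron density into the ring and that C2 should therefore be the most nucleophilic carbon. It reasoned likewise that the aldehyde group should make C9 the most electrophilic carbon of partner B. The forecaster argued that C2 joins C8 in this pathway, so that the two partners would not be paired end to end. The barrier was expected to stand somewhat above that of a matched pairing, and it was still expected to stand below that of the ring without its substituent. The forecaster thought that the exo arrangement would bring no further help. On the lengths, the forecaster judged C2 to be the open and strongly donating terminus, so that C2-C8 should be the more advanced bond. It thought that the acetamido group would hold back the bond at C3, so that C3-C9 should be the longer contact at the saddle point. The forecaster assumed that the reaction would release only a limited amount of energy and that the ring would have to give up its stabilisation, so the transition state should be central.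

The optimised saddle point has a single imaginary frequency of 510i cm-1. Its geometry shows C3-C9 measuring 1.97 Å at the transition state. The forecast of 2.45 Å for C3-C9 came out 0.48 Å too long. The other new contact is C2-C8 measuring 2.29 Å. For this second distance, the forecast of 2.15 Å for C2-C8 came out 0.14 Å too short, which counts as a hit. For what comes next, the charges are IAO charges and the bond orders are of Wiberg's kind, in the IAO basis, at B3LYP-D3(BJ)/def2-SVP. At the carbon that bears the acetamido group, C3-C9 stands at 54% of its change in bond order at the transition state. At the unsubstituted terminus, C2-C8 stands at 35% of its change in bond order, and on average the two forming bonds stand at 44% of their change in bond order. The forecast that C2-C8 would be the more advanced bond and C3-C9 the longer contact does not hold. On where the saddle point lies along the change, the blind forecast that the transition state would be central holds: the saddle point is central. The flow of charge between the molecules is also available: partner A has given up 0.18 e of charge at the transition state. The frontier orbitals give the setting for that flow, since the gap from the HOMO of partner A to the LUMO of partner B at B3LYP-D3(BJ)/def2-SVP, 4.4 eV, is smaller than the gap from the HOMO of partner B to the LUMO of partner A at B3LYP-D3(BJ)/def2-SVP, 6.8 eV.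

The energies need a convention: unless something else is named, an energy here is an electronic energy at ωB97M-V/def2-TZVP on geometries from B3LYP-D3(BJ)/def2-SVP in the gas phase, and a barrier is counted from the separated molecules. The cost of reaching the saddle point can be split between the two molecules, and the 26.5 kcal/mol of electronic energy to distort partner A, the 14.1 kcal/mol of electronic energy to distort partner B and the electronic interaction energy of -25.1 kcal/mol between them add up to the barrier of 15.5 kcal/mol in electronic energy above the separated molecules at B3LYP-D3(BJ)/def2-SVP in the gas phase. Continuum models of two solvents were applied to the same structures. For the polar one, going from the gas phase to the SMD (solvation model based on density) continuum model of acetonitrile at B3LYP-D3(BJ)/def2-SVP, in electronic energy, moves the barrier, counted from the separated molecules, by 0.5 kcal/mol, which counts as about the same. Across the whole step the calculation finds a reaction energy of -14.2 kcal/mol in electronic energy between the separate, relaxed molecules of the two sides at ωB97M-V/def2-TZVP//B3LYP-D3(BJ)/def2-SVP in the gas phase. The height of the saddle point itself comes out as a barrier in electronic energy above the separated molecules at ωB97M-V/def2-TZVP//B3LYP-D3(BJ)/def2-SVP in the gas phase that comes to 19.8 kcal/mol. Against that number, the blind forecast of 18.0 kcal/mol for the barrier in electronic energy above the separated molecules at ωB97M-V/def2-TZVP//B3LYP-D3(BJ)/def2-SVP in the gas phase came out 1.8 kcal/mol too low, which counts as a hit.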